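As drawn, the step reads `C[C:9](C)=[S+:8][O-:2].O=C/[CH:4]=[CH:1]/C(F)(F)F>>C[C:9]1(C)[S:8][O:2][C@H:4](C=O)[C@H:1]1C(F)(F)F`. Start with what sits on the reacting atoms. C9 carries two methyl groups and is joined to S8, which bears a formal positive charge; O2, on S8, bears a formal negative charge. In the alkene, C4 carries the aldehyde group and C1 the trifluoromethyl group. C9-C1 and O2-C4 are the new bonds, C1-C4 drops to a single bond, and C9-S8 drops to a single bond. The product is a ring of five atoms: C9, S8, O2, C4 and C1. The step drawn here, read from left to right, is a 1,3-dipolar cycloaddition of a sulfine (a thiocarbonyl oxide) to an alkene. At the transition state the reacting atoms form a ring of five atoms, in an exo arrangement, with the aldehyde carbonyl group s-cis to the reacting double bond beside it.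

What has to be known before anyone quotes a barrier for this step? How high is the saddle point? In which kind of energy is that height given? And from which starting point is it counted?

A convention comes first: energies are given in electronic energy at ωB97M-V/def2-TZVP//B3LYP-D3(BJ)/def2-SVP in the gas phase, unless something else is named, and a barrier is counted from the separated molecules. On that footing the calculation places the saddle point at a 19.7 kcal/mol barrier in electronic energy above the separated molecules at ωB97M-V/def2-TZVP//B3LYP-D3(BJ)/def2-SVP in the gas phase.

Does that figure survive the vibrations? Zero-point energy brings a 21.2 kcal/mol barrier in electronic energy with zero-point energy above the separated molecules at ωB97M-V/def2-TZVP//B3LYP-D3(BJ)/def2-SVP in the gas phase. What of the thermal terms? The enthalpy stands at a 20.4 kcal/mol barrier in enthalpy above the separated molecules at ωB97M-V/def2-TZVP//B3LYP-D3(BJ)/def2-SVP in the gas phase. Free energy is the next thing a sceptic asks for, and the same saddle point then carries a 35.4 kcal/mol barrier in free energy (harmonic, 1 atm) above the separated molecules at ωB97M-V/def2-TZVP//B3LYP-D3(BJ)/def2-SVP in the gas phase. Does the handling of the low modes matter? Their other treatment yields a 35.8 kcal/mol barrier in free energy (low modes after Grimme, 1 atm) above the separated molecules at ωB97M-V/def2-TZVP//B3LYP-D3(BJ)/def2-SVP in the gas phase.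

One assumption remains open, the reference state. For dissolved species the standard state is a fixed molar concentration, where a gas is referred to a fixed pressure. On that reference the harmonic treatment yields a 33.5 kcal/mol barrier in free energy (harmonic, 1 M) above the separated molecules at ωB97M-V/def2-TZVP//B3LYP-D3(BJ)/def2-SVP in the gas phase. The Grimme treatment brings a 33.9 kcal/mol barrier in free energy (low modes after Grimme, 1 M) above the separated molecules at ωB97M-V/def2-TZVP//B3LYP-D3(BJ)/def2-SVP in the gas phase.

So far every count has started from the separated molecules. Is there a second starting point? A second count places the saddle point at a 27.2 kcal/mol barrier in electronic energy above the complex of the two partners at ωB97M-V/def2-TZVP//B3LYP-D3(BJ)/def2-SVP in the gas phase. In free energy the same complex gives a 31.0 kcal/mol barrier in free energy (harmonic, 1 atm) above the complex of the two partners at ωB97M-V/def2-TZVP//B3LYP-D3(BJ)/def2-SVP in the gas phase.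

How far apart do the two zeros lie at the level of the geometries? Counted from the complex of the two partners the barrier in electronic energy at B3LYP-D3(BJ)/def2-SVP in the gas phase is 11.5 kcal/mol higher than counted from the separated molecules. The depth of the complex is no sharp number here: in a double-zeta basis close partners borrow each other's basis functions, and that lowers both the complex and the transition state by a few kcal/mol against the separated molecules.

Where does the step lead? Ring closure comes with a reaction energy in electronic energy between the minima at the two ends of the path at ωB97M-V/def2-TZVP//B3LYP-D3(BJ)/def2-SVP in the gas phase that comes to -22.3 kcal/mol. The same closure shows a reaction energy in electronic energy between the minima at the two ends of the path at B3LYP-D3(BJ)/def2-SVP in the gas phase that comes to -25.2 kcal/mol.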